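`O=C(C(F)(F)F)[C:4](CCC/[CH:3]=[CH:1]/[CH:2]=[CH2:7])=[CH2:8]`

Starting from the groups: a trifluoroacetyl group sits directly on C4 in the reaction as drawn, `O=C(C(F)(F)F)[C:4](CCC/[CH:3]=[CH:1]/[CH:2]=[CH2:7])=[CH2:8]>>O=C(C(F)(F)F)[C@:4]12CCC[C@@H:3]1[CH:1]=[CH:2][CH2:7][CH2:8]2`. As drawn, from left to right, this step is an intramolecular Diels-Alder reaction. Notes for later, reading the drawing atom by atom. The reactant is one open chain with no ring anywhere. C4 bears the ketone carbonyl carbon, whose other neighbour is the trifluoromethyl group; it is double-bonded to C8 and it also carries the tether, three methylene groups in a row. C8 is a methylene end with two hydrogens. The other end of the tether is attached to C3, and C3 opens the diene: C3 double-bonded to C1, C1 singly bonded to C2, C2 double-bonded to C7. C3, C1 and C2 carry one hydrogen each, and C7 is a methylene end with two hydrogens. So diene and dienophile are parts of one molecule, linked through the tether between C3 and C4. The ketone stands on the dienophile; the diene carries the tether and nothing else.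

Two bonds form in this step: C7-C8 forms between the two methylene ends, and C3-C4 forms between the two carbons that carry the tether. In the same step C1-C3 drops to a single bond, C7-C2 drops to a single bond, C8-C4 drops to a single bond, and C2-C1 rises to a double bond.

New in the product is a fused bicycle: a six-membered ring of C3, C1, C2, C7, C8 and C4 with one double bond in it, and a five-membered ring of the tether plus C3 and C4, the two rings sharing C3-C4. C4 now bears the trifluoroacetyl group, C3, C8 and a tether methylene, and no hydrogen; C3 keeps one hydrogen, and both are drawn as stereocentres.

Counted from the reactant at its lowest located minimum; in this class one molecule passes through the saddle point; all at B3LYP-D3(BJ)/def2-SVP in the gas phase, the geometries and harmonic frequencies too. Vibrations keep half a quantum each even at absolute zero: the zero-point energy; its change on the way to the saddle point goes into the barrier. This reaction's barrier: 20.5 kcal/mol in electronic energy, 21.2 kcal/mol with zero-point energy; the correction is +0.7 kcal/mol. 338 reactions counted for the class: a median correction of +0.8 kcal/mol, four in five between +0.4 kcal/mol and +1.1 kcal/mol. For a further reaction of the class: its electronic barrier plus 0.8 kcal/mol, margin 0.4 kcal/mol: enough in at least four of five counted reactions. For this reaction the sum is 21.3 kcal/mol, the computed barrier 21.2 kcal/mol: a gap of 0.1 kcal/mol, inside the margin.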